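In `C[Si](C)(C)c1cc[c:7](-[c:8]2[n:6][o:3][c:9](=O)[o:4]2)cn1>>C[Si](C)(C)c1cc[c:7]([N:6]=[C:8]=[O:4])cn1.O=[C:9]=[O:3]`, the bond to be made is C7-N6 and the bonds to be broken are C7-C8, N6-O3 and C9-O4. The step drawn here, read from left to right, is a loss of carbon dioxide from a dioxazolone to an isocyanate (the Lossen type).

The starting molecule is a pyridine with two groups on it: a trimethylsilyl group on a carbon next to the ring nitrogen, and a five-membered dioxazolone ring on the carbon straight across the pyridine from that silylated carbon. The dioxazolone ring runs from C8 through N6, O3, C9 and O4 and back to C8. C7 is the pyridine carbon that holds this ring, and its link to the ring goes to C8. C7 bears no hydrogen, and the two pyridine carbons on either side of it bear one each. One of those two carbons is bonded to the ring nitrogen. N6 is doubly bonded to C8 and singly bonded to O3, and it carries no hydrogen. C9 holds a carbonyl oxygen outside the ring and is singly bonded to O3 and to O4.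

The product side has two molecules. One is an isocyanate on the silylated pyridine, in which C7 carries N6, N6 is doubly bonded to C8, and C8 is doubly bonded to O4. The other is carbon dioxide, made up of C9, O3 and the old carbonyl oxygen. C7 passes from C8 to N6. C8-O4 rises to a double bond, and O3-C9 rises to a double bond.

One set of geometries, optimised at B3LYP-D3(BJ)/def2-SVP, serves both levels; all energies are electronic energies in the gas phase; each reaction energy is taken between the separate, relaxed molecules of the two sides. At B3LYP-D3(BJ)/def2-SVP this step's reaction energy is -41.9 kcal/mol; at ωB97M-V/def2-TZVP it is -38.5 kcal/mol; the shift is +3.4 kcal/mol. Over 256 counted steps of this class, the same change of level shifts the reaction energy by +3.1 kcal/mol in the median, by +2.8 kcal/mol to +3.5 kcal/mol in eight of ten; this step is among those counted and lies inside that span. On a further step of the class, the reaction energy at ωB97M-V/def2-TZVP is estimated as the one at B3LYP-D3(BJ)/def2-SVP plus 3.1 kcal/mol, allowing 0.4 kcal/mol, as far as that span reaches from the median; the margin is on the shift between the two levels alone, not on how accurate either level is. For this step the rule yields -41.9 kcal/mol plus 3.1 kcal/mol, that is -38.8 kcal/mol, where ωB97M-V/def2-TZVP gives -38.5 kcal/mol, 0.3 kcal/mol away, inside the margin.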